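All the forecaster could see was the drawn structures, the bonds that change, the level and the medium; it saw no number from the calculation. The reaction as drawn is `C[C:3](=[O:9])[CH:4]=[C:8]=[O:10].Fc1cc(F)cc([CH:1]=[O:5])c1>>C[C:3]1=[CH:4][C:8](=[O:10])[O:5][C@@H:1](c2cc(F)cc(F)c2)[O:9]1`.

The step drawn here, read from left to right, is a [4+2] cycloaddition of an alpha-oxoketene with a carbonyl compound to a 1,3-dioxin-4-one.

Partner A is `C[C:3](=[O:9])[CH:4]=[C:8]=[O:10]`, which bears C3, C4, C8, O9 and O10, and partner B is `[O:5]=[CH:1]c1cc(F)cc(F)c1`, which bears C1 and O5. Read it like any scheme on a whiteboard. In partner A, C3 carries a methyl group and the acetyl oxygen O9, C4 is the carbon with one hydrogen, and C8 is the central ketene carbon with O10 on it. In partner B, C1 is the aldehyde carbon on a ring with two fluorines, and O5 is its oxygen. Two bonds form, O9-C1 and C8-O5. The product holds a six-membered ring. C3-C4 rises to a double bond. O9-C3 drops to a single bond, C4-C8 drops to a single bond and C1-O5 drops to a single bond.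

The forecaster reasoned that C8 was strongly electrophilic because it sat between two cumulated double bonds and its neighbour C4 carried an acyl group. It expected O5 to attack C8 and to run ahead of the other bond. It expected C8-O5 to be substantially formed at the transition state. The forecaster judged O9 a weak nucleophile, so O9-C1 should still be long at that point. The forecaster thought the two fluorines would lower the donor strength of O5 and raise the electrophilicity of C1, and that the two effects would roughly cancel. It reasoned that partner A would react readily with carbonyl groups, and it guessed its barrier from that. The forecaster judged the transition state central overall, since one bond would be well along while the other would still be far from its final length.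

Now the calculation has its say. Energies are given in electronic energy at ωB97M-V/def2-TZVP//B3LYP-D3(BJ)/def2-SVP in the gas phase, unless something else is named, and a barrier is counted from the separated molecules. The free partners come first, with their frontier orbitals: they show the HOMO of partner A at -7.1 eV at B3LYP-D3(BJ)/def2-SVP and the LUMO of partner B at -2.4 eV at B3LYP-D3(BJ)/def2-SVP. Set side by side, the gap from the HOMO of partner A to the LUMO of partner B at B3LYP-D3(BJ)/def2-SVP, 4.7 eV, is smaller than the gap from the HOMO of partner B to the LUMO of partner A at B3LYP-D3(BJ)/def2-SVP, 5.8 eV.

How high is the climb? The barrier in electronic energy above the separated molecules in the gas phase, always with the saddle point and the minima on both sides as optimised at B3LYP-D3(BJ)/def2-SVP, comes to 5.1 kcal/mol at M06-2X/6-311+G(d,p), 2.1 kcal/mol at ωB97X-D/def2-SVP, 5.7 kcal/mol at ωB97X-D/def2-TZVP and 3.8 kcal/mol at ωB97M-V/def2-TZVP. The blind forecast of 15.0 kcal/mol for the barrier in electronic energy above the separated molecules at ωB97M-V/def2-TZVP//B3LYP-D3(BJ)/def2-SVP in the gas phase lies 11.2 kcal/mol over the calculated value.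

On the cost of reshaping the partners, the electronic distortion energy of partner A at B3LYP-D3(BJ)/def2-SVP in the gas phase, 13.3 kcal/mol, is larger than that of partner B, 1.6 kcal/mol. Set against that stands an electronic interaction energy of -16.6 kcal/mol between the two distorted partners at the transition state at B3LYP-D3(BJ)/def2-SVP in the gas phase. Over the whole step the calculation has a -28.7 kcal/mol reaction energy in electronic energy between the separate, relaxed molecules of the two sides at ωB97M-V/def2-TZVP//B3LYP-D3(BJ)/def2-SVP in the gas phase.

Now the geometry at the top of the climb. The optimised structure has an O9-C1 distance of 2.21 Å at the transition state. The forecast of 2.35 Å for O9-C1 is 0.14 Å longer than the calculated value and counts as a hit. The other closing contact shows a C8-O5 distance of 2.02 Å. The forecast of 1.75 Å for C8-O5 is 0.27 Å shorter than the calculated value. The finished ring shows an O9-C1 distance of 1.43 Å at the product end of the path and a C8-O5 distance of 1.39 Å.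

Charges are IAO charges and bond orders are Wiberg bond orders in the IAO basis, at B3LYP-D3(BJ)/def2-SVP. Some charge has crossed between the molecules by the top of the climb. Partner A has taken up 0.07 e of charge at the transition state, and partner B has given up 0.07 e of charge at the transition state.

What has happened to the bonds inside each partner at the saddle point? Partner A has C3-C4 with a bond order of 1.18 at the transition state, O9-C3 with a bond order of 1.65 and C4-C8 with a bond order of 1.47. The carbonyl of partner B has C1-O5 with a bond order of 1.65.

How far have the new bonds come? The saddle point carries O9-C1 with a bond order of 0.16 and C8-O5 with a bond order of 0.24. O9-C1 has made 16% of its change in bond order, and C8-O5 has made 25% of its change in bond order. On average the two forming bonds stand at 20% of their change in bond order, with a synchronicity of 0.78 at the transition state. The blind forecast that the transition state would be central does not hold: the saddle point is early.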